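`Fc1ccccc1/[N:9]=[CH:4]/[O:5][c:1]1ccccc1`

One bond has to be made, C1-N9, and one has to be broken, C1-O5, in the reaction `Fc1ccccc1/[N:9]=[CH:4]/[O:5][c:1]1ccccc1>>Fc1ccccc1[N:9]([CH:4]=[O:5])[c:1]1ccccc1`. The step drawn here, read from left to right, is a Chapman rearrangement.

One molecule stands on each side, and the two are isomers. The left-hand molecule is an imidate. Its nitrogen, N9, is double-bonded to C4 and singly bonded to a phenyl ring that bears a fluorine at the ortho position, three bonds away from N9. C4 carries one hydrogen and is singly bonded to O5. O5 links C4 to C1, a ring carbon of a phenyl group with no other substituent. The right-hand molecule is a formamide. Here N9 has three carbon neighbours: C4, C1 and a ring carbon of the fluorinated ring. C4 carries its hydrogen and is double-bonded to O5, which has C4 as its one neighbour.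

C1-N9 is the new bond on the product side, and C1-O5 is gone. C1 passes from O5 to N9, a change of partner at a ring carbon that carries no hydrogen. The ring carbons on either side of C1 each carry a hydrogen. Between C4 and its two heteroatom neighbours, O5-C4 rises to a double bond and C4-N9 drops to a single bond. N9 has two neighbours on the left and three on the right, while O5 has two on the left and one on the right. Every atom in both molecules is drawn with a formal charge of zero.

Electronic energies in the gas phase are used throughout; both levels are run on one set of geometries, from B3LYP-D3(BJ)/def2-SVP; each reaction energy is taken between the reactant and the product, each at its lowest located minimum. This step's reaction energy is -15.2 kcal/mol at M06-2X/def2-TZVP and -16.6 kcal/mol at ωB97M-V/def2-TZVP; that is a shift of -1.4 kcal/mol. Among the 151 steps counted for this class, the shift has a median of -1.2 kcal/mol, eight of ten from -1.7 kcal/mol to -0.7 kcal/mol; this step, one of those counted, lies inside that span. As to a further step of the class, the reaction energy at ωB97M-V/def2-TZVP is estimated as the one at M06-2X/def2-TZVP less 1.2 kcal/mol, with a margin of 0.5 kcal/mol, that span's farthest reach from its median; such a margin covers the move from one level to the other and says nothing of the error left at the second. This step by the rule: -15.2 kcal/mol less 1.2 kcal/mol comes to -16.4 kcal/mol, where ωB97M-V/def2-TZVP gives -16.6 kcal/mol; 0.2 kcal/mol apart, inside the margin.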